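`c1ccc([C:4]([CH:8]=[C:9]=[O:3])=[O:1])cc1.CS[C:5]#[CH:6]>>CS[c:5]1[o:1][c:4](-c2ccccc2)[cH:8][c:9](=[O:3])[cH:6]1`

`c1ccc([C:4]([CH:8]=[C:9]=[O:3])=[O:1])cc1.CCO[C:5]#[CH:6]>>CCO[c:5]1[o:1][c:4](-c2ccccc2)[cH:8][c:9](=[O:3])[cH:6]1`

Each of the two reactions drawn here, read from left to right, is a [4+2] cycloaddition of an alpha-oxoketene with an alkyne to a 4H-pyran-4-one.

The single change between the two drawings is the group on C5 of the alkyne: the methylthio member has a methylthio group there, joined through its sulfur atom, and the ethoxy member has an ethoxy group, joined through its oxygen atom. C5 and C6 are the two alkyne carbons, and C6 carries one hydrogen. The other partner is the same in both reactions. In it, the ketene carbon C9 carries O3 and is bonded to C8, which bears one hydrogen. C8 is bonded to the ketone carbon C4, which carries O1 and a phenyl ring.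

In both reactions, two new bonds form: O1-C5 joins the ketone oxygen to the alkyne carbon with the changed group, and C9-C6 joins the ketene carbon to the alkyne carbon with the hydrogen. No bond breaks outright. In the drawn product, C4-C8 rises to a double bond, O1-C4 drops to a single bond, C8-C9 drops to a single bond, and C5-C6 drops to a double bond. The changed group sits directly on C5, an atom that gains a bond.

Each product has a six-membered ring holding one oxygen atom. In that ring, O1 is flanked by C4 with its phenyl ring and C5 with its methylthio or ethoxy group, and C9 with its ketone oxygen O3 stands across from O1.

No structure is optimised anew for either level: the geometries are those of B3LYP-D3(BJ)/def2-SVP; every barrier below is an electronic energy in the gas phase; the two barriers have the same kind of zero: the separated molecules; at 1.0 kcal/mol or less a gap counts as too close to call.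

At B3LYP-D3(BJ)/def2-SVP, the methylthio member has a barrier of 5.2 kcal/mol and the ethoxy member one of 2.1 kcal/mol: the two lie 3.1 kcal/mol apart, and the ethoxy member has the lower barrier.

At B3LYP-D3(BJ)/def2-TZVP the calculation gives 8.1 kcal/mol for the methylthio member and 5.3 kcal/mol for the ethoxy member; the ethoxy member's is the lower by 2.8 kcal/mol.

With the change of level the methylthio member's barrier moves by +2.9 kcal/mol and the ethoxy member's by +3.2 kcal/mol; with its sign, as the ethoxy member's barrier less the methylthio member's, the gap reads -3.1 kcal/mol and then -2.8 kcal/mol: a move of 0.3 kcal/mol.

Taking the counted pairs of the class together, 299 pairs of 216 reactions, barriers move by 3.6 kcal/mol in the median, gaps by 0.3 kcal/mol, each taken without its sign; in eight of ten pairs the gap moves by 0.6 kcal/mol at most; 196 of the pairs have a gap that is called at B3LYP-D3(BJ)/def2-SVP: at B3LYP-D3(BJ)/def2-TZVP the order is kept in 179 of these, turned round in none and too close to call in 17; the count takes in this pair too.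

For a further pair of this class, the gap at B3LYP-D3(BJ)/def2-SVP carries over to B3LYP-D3(BJ)/def2-TZVP as it is, within 0.6 kcal/mol in eight cases of ten; a single barrier is another matter: its median move, 3.6 kcal/mol, is at least twice the gap's, 0.3 kcal/mol; what is counted is what the change of level does to a pair's gap, not the error of either level.

For this pair the gap's move is 0.3 kcal/mol: within the 0.6 kcal/mol that covers eight cases of ten; the order of the two holds, with the ethoxy member the lower at B3LYP-D3(BJ)/def2-SVP as at B3LYP-D3(BJ)/def2-TZVP.

How often such an estimate holds was counted on some computed cases of the class; for further cases it may hold less often.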